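`C[C:6](=[CH2:1])[CH2:3][S@@:9](C)=[N:5]C(=O)C1OCCO1`

Reading the drawing, on the left S9 carries a methyl group, the methylene carbon C3 and a doubly bonded N5, and the step as drawn is `C[C:6](=[CH2:1])[CH2:3][S@@:9](C)=[N:5]C(=O)C1OCCO1>>C[C:6]([CH2:1][N:5](C(=O)C1OCCO1)[S:9]C)=[CH2:3]`.

As drawn, from left to right, this step is a [2,3] rearrangement of an allyl sulfilimine to an N-allyl sulfenamide.

N5 bears a carbonyl group. The carbonyl carbon is joined to a five-membered ring of three carbons and two oxygens, at the ring carbon that stands between the two oxygens and carries one hydrogen. C3 is a methylene group between S9 and C6. C6 carries a methyl group and is double-bonded to the terminal methylene C1. The allyl unit runs C1, C6, C3, with S9 on the C3 end. C1-N5 forms, joining the terminal methylene to nitrogen. C3-S9 breaks, taking sulfur off the other end of the unit. C6-C3 rises to a double bond and C1-C6 drops to a single bond. The sulfur-nitrogen bond is drawn double on the left and single on the right. In the product N5 is bonded to C1, S9 and the carbonyl carbon, and S9 to N5 and a methyl group. S9 is drawn with a set configuration on the left and has none on the right.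

Barriers are heights above the reactant at its lowest located minimum; every barrier here is an electronic energy at B3LYP-D3(BJ)/def2-SVP; no structure was relaxed in a solvent model: each such model acts on the gas-phase geometries as they are. This step has a barrier of 15.3 kcal/mol in a conductor-like polarizable continuum model of acetonitrile and one of 14.8 kcal/mol in the SMD (solvation model based on density) continuum model of acetonitrile: a change of -0.5 kcal/mol. Across the 43 steps counted in this class, eight of ten shifts lie from -0.8 kcal/mol to -0.4 kcal/mol, around a median of -0.7 kcal/mol; this step, itself counted, lies within that span. Where a further step of this class comes in, the class's rule gives that step's barrier in the SMD model of acetonitrile as the one in the conductor-like model of acetonitrile less 0.7 kcal/mol, in most cases within 0.3 kcal/mol, the span's greatest distance from the median; the margin is on the shift alone, not on how true either model is. For the step at hand, 15.3 kcal/mol less 0.7 kcal/mol gives 14.6 kcal/mol; the barrier computed in the SMD model of acetonitrile is 14.8 kcal/mol, and that leaves 0.2 kcal/mol, inside the margin; with nothing taken off the gap would be 0.5 kcal/mol.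

How often such an estimate holds was counted on some computed cases of the class; for further cases it may hold less often.

On the same geometries the more reliable ωB97M-V/def2-TZVP puts this step's gas-phase barrier 12.7 kcal/mol higher than B3LYP-D3(BJ)/def2-SVP does.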